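`C/[C:5](=[N:9]\O)[C:3](=[O:6])[N:8](C)C`

A methyl group and an oxime nitrogen sit on C5, and a carbonyl oxygen and an amide nitrogen sit on the neighbouring C3, in the step drawn as `C/[C:5](=[N:9]\O)[C:3](=[O:6])[N:8](C)C>>C[C:5]([N:9](O)[N:8](C)C)=[C:3]=[O:6]`. The steps classed with this one are steps that start from one molecule, taken from a public data set and computed anew; they share one pattern of bonds with it: a nitrogen-nitrogen bond forms, a carbon-nitrogen bond breaks, a carbon-carbon single bond becomes a double bond and a carbon-nitrogen double bond becomes a single bond. In the steps of one class the same bonds change and the same ones share an atom; the members have at most 9 non-hydrogen atoms.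

How are the reacting atoms linked in the reactant? N8, C3, C5 and N9 run as an open chain, with N8 and N9 at its two ends and no bond between them. N8 bears two methyl groups, and N9 bears a hydroxyl group.

Which bonds change? The amide nitrogen passes from C3 to N9: N8-N9 forms and N8-C3 breaks. C5-N9 drops to a single bond, and C3-C5 rises to a double bond. At the saddle point N8, C3, C5 and N9 form a four-membered ring, and O6 lies outside it.

What is new in the product? It is a ketene, in which C3 bears C5 and O6 alone, each by a double bond. N9 now bears three single bonds, to C5, to N8 and to the hydroxyl oxygen.

Barriers from the minimum at the reactant end of the path, in electronic energy, in the gas phase, on geometries optimised at B3LYP-D3(BJ)/def2-SVP. +2.2 kcal/mol: by so much this step's barrier moves from B3LYP-D3(BJ)/def2-SVP, 67.7 kcal/mol, to ωB97M-V/def2-TZVP, 69.9 kcal/mol. In its class, 67 steps computed alike, the same change comes to +2.0 kcal/mol in the median and to between -0.9 kcal/mol and +4.8 kcal/mol in eight of ten: this step lies inside that span. A median move of +2.0 kcal/mol is less than the scatter around it: the allowance counts for more than the median; for a next step computed alike expect the barrier at ωB97M-V/def2-TZVP within 2.9 kcal/mol of its barrier at B3LYP-D3(BJ)/def2-SVP plus the class's median: eight of ten or more of the counted steps lay inside. Taken as it is, this step's barrier at B3LYP-D3(BJ)/def2-SVP misses the one at ωB97M-V/def2-TZVP by 2.2 kcal/mol; once the median is added the distance is 0.2 kcal/mol (the sum: 69.7 kcal/mol): within the allowance. The 67 steps counted include this step.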